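Which bonds have to be made and broken in `C[Si](C)(C)[N:8]=[N+:7]=[N-:6].N#C[C:4]#[CH:5]>>C[Si](C)(C)[n:8]1[n:7][n:6][cH:5][c:4]1C#N`, and what sits at the atoms involved?

Two bonds have to be made, N8-C4 and N6-C5, and no atom leaves its partner. As drawn, from left to right, this step is a 1,3-dipolar cycloaddition of an azide to an alkyne. The azide is trimethylsilyl azide: a silicon atom bearing three methyl groups is bonded to N8, and the chain of N8, N7 and N6 is drawn with two double bonds, a formal positive charge on N7 and a formal negative charge on N6. Its partner is cyanoacetylene, with a triple bond between C4 and C5; C4 carries the cyano group and C5 carries a hydrogen. On the product side stands one molecule, a triazole, a ring of five atoms, three of them nitrogen and two of them carbon. Read from N8, the ring runs through N7, N6, C5 and C4 and closes on N8. Between C4 and C5 the drawing now has a ring bond in place of the triple bond, and the formal charges on N7 and N6 are gone. With N8 and C4 now bonded, the trimethylsilyl group and the cyano group stand on neighbouring ring atoms.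

All energies are electronic energies in the gas phase; one set of geometries, optimised at B3LYP-D3(BJ)/def2-SVP, serves both levels; reaction energies are differences between the separate, relaxed molecules of the two sides. The reaction energy of this step is -60.8 kcal/mol at B3LYP/def2-SVP, -68.0 kcal/mol at B3LYP-D3(BJ)/def2-SVP; the shift is -7.2 kcal/mol. For this class (427 counted steps), shifts run from -8.2 kcal/mol to -5.3 kcal/mol in eight cases of ten, with a median of -6.7 kcal/mol; among those counted, this step lies inside that span. As to a further step of the class, the estimate of the reaction energy at B3LYP-D3(BJ)/def2-SVP is the value at B3LYP/def2-SVP less 6.7 kcal/mol, usually to within 1.5 kcal/mol (how far the span above reaches from its median); that margin is on the change of level alone. Applied to this step, the rule turns -60.8 kcal/mol into -67.5 kcal/mol (less 6.7 kcal/mol), where B3LYP-D3(BJ)/def2-SVP gives -68.0 kcal/mol, 0.5 kcal/mol away, inside the margin.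

How often such an estimate holds was counted on some computed cases of the class; for further cases it may hold less often.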